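The ring in which the bonds change holds six atoms at the saddle point of `C[Si](C)(C)[C:1]([CH:6]=[CH2:4])=[CH2:2].FC[CH:3]=[O:8]>>C[Si](C)(C)[C:1]1=[CH:6][CH2:4][C@H:3](CF)[O:8][CH2:2]1`: C1, C2, O8, C3, C4 and C6. As drawn, from left to right, this step is a hetero-Diels-Alder reaction of a diene with a heterodienophile. The diene `[CH2:4]=[CH:6][C:1](=[CH2:2])[Si](C)(C)C` carries the trimethylsilyl group on C1, and C1 links the methylene end C2 to C6, which is doubly bonded to the methylene end C4. The heterodienophile `[O:8]=[CH:3]CF` has its carbon-oxygen double bond between C3 and O8, with a fluoromethyl group on C3. Reading across to the product `C[Si](C)(C)[C:1]1=[CH:6][CH2:4][C@H:3](CF)[O:8][CH2:2]1`, C4-C3 forms and C2-O8 forms, so the two ends of the diene are tied to the two atoms of the partner. C1-C2 drops to a single bond, C4-C6 drops to a single bond, and C3-O8 drops to a single bond. C6-C1 rises to a double bond, and the trimethylsilyl group stays on C1. The transition state of the step is endo.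

The saddle point and the minima on both sides were optimised at B3LYP-D3(BJ)/def2-SVP in the gas phase, and every other level named below is a single point on those structures. Three questions are open. How high does the saddle point stand above the separated molecules? What energy separates the relaxed molecules of the two sides? And by how much does the barrier differ from level to level on the same structures?

What follows is electronic energy at B3LYP-D3(BJ)/def2-SVP in the gas phase, with each barrier counted from the separated molecules, wherever nothing else is named. For the saddle point of the step the calculation gives a barrier of 13.8 kcal/mol in electronic energy above the separated molecules at B3LYP-D3(BJ)/def2-SVP in the gas phase. The whole step comes to a -32.4 kcal/mol reaction energy in electronic energy between the separate, relaxed molecules of the two sides at B3LYP-D3(BJ)/def2-SVP in the gas phase.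

A set of single points on the same structures is the next entry. Here the saddle point has a barrier of 16.0 kcal/mol in electronic energy above the separated molecules at M06-2X/6-31G(d)//B3LYP-D3(BJ)/def2-SVP in the gas phase. The whole step has a -38.6 kcal/mol reaction energy in electronic energy between the separate, relaxed molecules of the two sides at M06-2X/6-31G(d)//B3LYP-D3(BJ)/def2-SVP in the gas phase. Going from B3LYP-D3(BJ)/def2-SVP to M06-2X/6-31G(d)//B3LYP-D3(BJ)/def2-SVP, in electronic energy in the gas phase, raises the barrier, counted from the separated molecules, by 2.2 kcal/mol.

One further set of single points on these structures remains. These single points return a barrier of 20.1 kcal/mol in electronic energy above the separated molecules at ωB97M-V/def2-TZVP//B3LYP-D3(BJ)/def2-SVP in the gas phase. For the whole step they return a -32.2 kcal/mol reaction energy in electronic energy between the separate, relaxed molecules of the two sides at ωB97M-V/def2-TZVP//B3LYP-D3(BJ)/def2-SVP in the gas phase. Going from B3LYP-D3(BJ)/def2-SVP to ωB97M-V/def2-TZVP//B3LYP-D3(BJ)/def2-SVP, in electronic energy in the gas phase, raises the barrier, counted from the separated molecules, by 6.3 kcal/mol.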